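The groups at the reacting atoms can be read straight from the drawing `CO/[C:1](=[N:6]\C)[N-:5][N+:2]#[C:9]c1ccccc1F>>CO[c:1]1[n:6](C)[c:9](-c2ccccc2F)[n:2][n:5]1`: a methyl group stands on N6, and an ortho-fluorophenyl group stands on C9.

As drawn, from left to right, this step is a ring closure of an N-imidoyl nitrile imine to a 4H-1,2,4-triazole.

The reactant is an open chain of five atoms, running C9, N2, N5, C1, N6. C9 is joined to N2 by a triple bond, and beyond N2 it carries only its aryl group. N2 bears a formal positive charge and its neighbour N5 a formal negative charge, which places the nitrile imine unit on C9, N2 and N5. C1, the imidoyl carbon, has a single bond to N5, a double bond to N6 and a methoxy group attached through oxygen. N6 has its double bond to C1 and its methyl group.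

The product is a neutral five-membered ring, drawn aromatic, with the ring sequence C1, N5, N2, C9, N6. It carries no formal charge on any atom. One bond is new: C9-N6 joins the two ends of the chain and closes the ring. No bond between two atoms is gone. N6 is bonded in the product to three carbons: C1, C9 and the methyl carbon. In a localised drawing of the product, C9-N2 is a double bond where the reactant has a triple bond. In that same drawing, C1-N6 drops to a single bond and N5-C1 rises to a double bond.

A reaction energy is the difference between the reactant and the product, each at its lowest located minimum; one set of geometries, optimised at B3LYP-D3(BJ)/def2-SVP, serves both levels; electronic energies in the gas phase are used throughout. At M06-2X/def2-TZVP this step's reaction energy is -56.0 kcal/mol; at ωB97M-V/def2-TZVP it is -59.9 kcal/mol: the reaction energy shifts by -3.9 kcal/mol. Over 65 counted steps of this class, the median shift is -3.8 kcal/mol and eight of ten fall between -4.2 kcal/mol and -3.1 kcal/mol; this step, one of those counted, lies inside that span. As to a further step of the class, the class's rule gives that step's reaction energy at ωB97M-V/def2-TZVP as the one at M06-2X/def2-TZVP less 3.8 kcal/mol, with a margin of 0.7 kcal/mol, that span's farthest reach from its median; it is the shift's spread that the margin measures: how near either level comes to the true value is another matter. Worked on this step, -56.0 kcal/mol less 3.8 kcal/mol makes -59.8 kcal/mol; the calculation at ωB97M-V/def2-TZVP has -59.9 kcal/mol, a gap of 0.1 kcal/mol, inside the margin; without the median shift the two values lie 3.9 kcal/mol apart.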